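Read the drawing before trusting anything else: `CCC(=O)c1c[cH:4][cH:5][cH:1][c:10]1[O:6][CH2:8][CH:7]=[CH2:11]>>CCC(=O)C1=C[CH:4]=[CH:5][C@@H:1]([CH2:11][CH:7]=[CH2:8])[C:10]1=[O:6]`. On the left, C10 of the benzene ring carries the ether oxygen O6. O6 carries the methylene carbon C8, and C8 is joined through C7 to the terminal methylene carbon C11. One ring neighbour of C10 is C1, which bears a hydrogen; the other ring neighbour bears the propanoyl group. On the right, C1 is a tetrahedral carbon carrying the three-carbon chain through C11, and C10 is a ketone carbon.

What must change to get there? The C1-C11 bond forms and O6-C8 breaks. C10-O6 rises to a double bond, and so does C8-C7. C1-C10 drops to a single bond, as do C7-C11 and C1-C5, and C5-C4 rises to a double bond. The step drawn here, read from left to right, is a Claisen-type [3,3]-sigmatropic rearrangement of an allyl vinyl or allyl aryl ether, sulfide or amine. At the transition state six atoms form a ring, and its shape is a boat.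

What would the structures alone lead one to believe? One would expect a single cyclic transition state with both bond changes under way at once. The forecaster reasoned that C1-C11 would lag behind O6-C8. It reasoned that the oxygen lone pairs and the incipient carbonyl at C10 would weaken O6-C8. The forecaster argued that C1-C11 would pay only once the ring had lost much of its stabilization. The transition state should sit roughly midway, since the new carbonyl would only partly repay that loss at this stage. The forecaster concluded that the same loss would push the barrier up, and it assumed that the boat would cost energy over the chair.

None of that deserves trust yet. Barriers are counted from the minimum at the reactant end of the path; unless something else is named they are given in electronic energy, in the gas phase, at B3LYP-D3(BJ)/def2-SVP. Throughout, bond orders are Wiberg bond orders in the IAO basis.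

How many stages does the path have? The blind forecast that the path would run in one stage holds: the path has a single stage.

Where do C1-C11 and O6-C8 stand on the climb? At 49% of the stretch of the path in which the bonds change the electronic energy at B3LYP-D3(BJ)/def2-SVP in the gas phase is 35.1 kcal/mol above the minimum at the reactant end of the path, with C1-C11 at 2.36 Å (bond order 0.26), O6-C8 at 2.16 Å (0.29).

And the saddle point, where exactly is it? The transition state lies at 55% of the stretch of the path in which the bonds change.

Does that place count as early or late? The blind forecast that the transition state would be central holds: judged by how far the bond changes have come at the transition state, 55% on average (under 40% early, over 60% late), the transition state is central; the per cent of the stretch says where it lies on the way, which is another measure.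

Do the two bonds change together, or one after the other? The blind forecast that O6-C8 would change before C1-C11 along the path holds: along the path C1-C11 lags behind O6-C8.

By what measure? O6-C8 reaches half of its change at 35% of the stretch of the path in which the bonds change, and C1-C11 reaches half of its change at 66% of that stretch.

How high is the climb? The calculation puts it at a barrier of 42.5 kcal/mol in electronic energy above the minimum at the reactant end of the path at ωB97M-V/def2-TZVP//B3LYP-D3(BJ)/def2-SVP in the gas phase. On the path's own energies the climb comes to a barrier of 35.3 kcal/mol in electronic energy above the minimum at the reactant end of the path at B3LYP-D3(BJ)/def2-SVP in the gas phase. The blind forecast of 36.0 kcal/mol for the barrier in electronic energy above the minimum at the reactant end of the path at B3LYP-D3(BJ)/def2-SVP in the gas phase lies 0.7 kcal/mol over the calculated value and counts as a hit.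

How much of O6-C8 is left at the far side of the stretch, and what of C1-C11? At 99% of the stretch of the path in which the bonds change the electronic energy at B3LYP-D3(BJ)/def2-SVP in the gas phase is 21.2 kcal/mol above the minimum at the reactant end of the path, with C1-C11 at 1.69 Å (bond order 0.85), O6-C8 at 2.58 Å (0.02).

The point at 99% of that stretch is not the path's end: its energy stands 10.4 kcal/mol above the minimum at the product end of the path. The calculation finds a 10.8 kcal/mol reaction energy in electronic energy between the minima at the two ends of the path at B3LYP-D3(BJ)/def2-SVP in the gas phase.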